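Two bonds have to form in `c1csc([C:6]#[N+:7][O-:2])c1.CCO[C:4]#[CH:9]>>CCO[c:4]1[c:6](-c2cccs2)[n:7][o:2][cH:9]1`: C6-C4 and O2-C9. No bond breaks as drawn. I read the left side now. C6 carries the sulfur ring and is triply bonded to N7. N7 holds O2. C4 carries the ethoxy group, C9 carries a hydrogen, and the two are triply bonded. Then the right side. I walk round the ring: O2, N7, C6, C4, C9, and back to O2. That makes five atoms, and C6-N7 and C4-C9 both stand in this ring. The ethoxy group sits on the ring carbon next to the one with the sulfur ring.

As drawn, from left to right, this step is a 1,3-dipolar cycloaddition of a nitrile oxide to an alkyne.

I settle on one set of structures. The saddle point and the minima on both sides were optimised at B3LYP-D3(BJ)/def2-SVP. At the saddle point the reacting atoms form a ring of five atoms. Every other level is a single point on those structures. So I have three questions. How high is the barrier at the level of the geometry? What do the single points give for it? What does each level give for the whole step?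

The setting, unless another is named: electronic energy, B3LYP-D3(BJ)/def2-SVP, the gas phase, with a barrier measured from the separated molecules.

I start with the saddle point. The optimised structures carry an 11.8 kcal/mol barrier at B3LYP-D3(BJ)/def2-SVP in the gas phase, in electronic energy, above the separated molecules. The calculation next comes to a 16.3 kcal/mol barrier at B3LYP/6-31G(d)//B3LYP-D3(BJ)/def2-SVP in the gas phase, in electronic energy, above the separated molecules. The remaining single point brings a 17.9 kcal/mol barrier at M06-2X/6-311+G(d,p)//B3LYP-D3(BJ)/def2-SVP in the gas phase, in electronic energy, above the separated molecules.

Now I turn to the whole step, from the two reactants to the ring. The optimised structures carry a -83.6 kcal/mol reaction energy at B3LYP-D3(BJ)/def2-SVP in the gas phase, in electronic energy, between the separate, relaxed molecules of the two sides. The next single point assigns a -81.8 kcal/mol reaction energy at B3LYP/6-31G(d)//B3LYP-D3(BJ)/def2-SVP in the gas phase, in electronic energy, between the separate, relaxed molecules of the two sides. The remaining one assigns a -83.3 kcal/mol reaction energy at M06-2X/6-311+G(d,p)//B3LYP-D3(BJ)/def2-SVP in the gas phase, in electronic energy, between the separate, relaxed molecules of the two sides.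

Back to the saddle point, one single point at a time. Set against B3LYP-D3(BJ)/def2-SVP, B3LYP/6-31G(d)//B3LYP-D3(BJ)/def2-SVP raises the barrier, counted from the separated molecules, by 4.5 kcal/mol; both barriers are in electronic energy in the gas phase. I take the other one in the same way. Set against B3LYP-D3(BJ)/def2-SVP, M06-2X/6-311+G(d,p)//B3LYP-D3(BJ)/def2-SVP raises the barrier, counted from the separated molecules, by 6.1 kcal/mol; both barriers are in electronic energy in the gas phase.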